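The reactant `CC1(C)C(=O)[NH:3][CH2:4]1` is a ring of four atoms: the nitrogen N3 carrying one hydrogen, a carbonyl carbon, a quaternary carbon with two methyl groups, and the methylene carbon C4, bonded to both the quaternary carbon and N3. The hydrogens H4a and H4b are the two on C4. A second labelling of the same molecule, `CC1([CH3:10])C[NH:3][C:8]1=O`, marks other atoms: the carbonyl carbon is C8, bonded to N3 and to the quaternary carbon, and one of the methyl groups is C10, with H10 among its hydrogens.

Two channels fork from this one structure. Channel 1 is drawn as `CC1(C)C(=O)[NH:3][CH2:4]1>>CC1(C)C(=O)[NH+:3]=[C-:4]1.[H][H]`. The bonds C4-H4b and C4-H4a break, H4b-H4a forms, and C4-N3 rises to a double bond in the product as drawn, which carries a formal negative charge on C4 and a formal positive charge on N3. The product side is `CC1(C)[C-]=[NH+]C1=O` with `[H][H]`, two molecules held in one structure by the data set. Channel 2 is drawn as `CC1([CH3:10])C[NH:3][C:8]1=O>>C[C@@]1(C[NH2:3])[C:8](=O)[CH2:10]1`. Here two bonds form, C10-C8 and N3-H10, and two break, C10-H10 and N3-C8. The product `C[C@]1(C[NH2:3])[CH2:10][C:8]1=O` is one molecule, with a three-membered ring of C8, C10 and the quaternary carbon, a carbonyl group on C8 and an aminomethyl group on the quaternary carbon.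

The forecaster reasoned that two carbon-hydrogen bonds on C4 would break at the saddle point while the new bond between the hydrogens would be only partly made. It reasoned that the nitrogen next to C4 should soften that demand by helping the electron-poor carbon. The forecaster argued that channel 2 would ask far more of its saddle point. An unactivated methyl hydrogen would have to land on a nitrogen it could not reach comfortably, and N3-C8 would have to break. The three-membered ketone was expected to be a worse product than the four-membered ring. The forecaster thought that the substituents would offer no help there. The forecaster expected that channel 1 would have the lower barrier, and that the gap would be a clear one.

Unless something else is named, an energy here is an electronic energy at ωB97X-D3/def2-TZVP in the gas phase, and a barrier is counted from the reactant as the data set optimised it. The energies at ωB97X-D3/def2-TZVP are those of the data set of Grambow, Pattanaik and Green; the set checked for each saddle point that the motion of the imaginary mode fits the bonds that change and reports no path followed down from any of them; bond orders, charges and any energy named at B3LYP-D3(BJ)/def2-SVP are ours, on the data set's geometries. The blind forecast that channel 1 would have the lower barrier does not hold: the barrier in electronic energy at ωB97X-D3/def2-TZVP in the gas phase (above the reactant as the data set optimised it) on channel 1, 95.4 kcal/mol, is higher than that on channel 2, 90.4 kcal/mol. On the size of the separation, the blind forecast of 15.0 kcal/mol for the gap by which channel 1 would lie below the other, both barriers taken in electronic energy at ωB97X-D3/def2-TZVP in the gas phase (above the reactant as the data set optimised it), came out 20.0 kcal/mol too large.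

Turning to the two product sides, the reaction energy in electronic energy at ωB97X-D3/def2-TZVP in the gas phase (between the two sides as the data set optimised them) on channel 2, 37.4 kcal/mol, is lower than that on channel 1, 75.5 kcal/mol. At this level, the forecast that the three-membered ketone would be the worse product does not hold.

By bond order is meant the Wiberg bond order in the IAO basis, at B3LYP-D3(BJ)/def2-SVP on the data set's geometries. At the saddle point of channel 1, three of the four named atoms, C4, H4b and H4a, form a ring, and C4-N3 lies outside it. The optimised structure there has H4b-H4a at 0.90 Å and C4-H4b at 1.27 Å and C4-H4a at 1.73 Å at the transition state of channel 1. On average the three forming and breaking bonds stand at 45% of their change in bond order. Channel 2 has a saddle point of another shape: the reacting atoms C10, H10, N3 and C8 form a ring of four atoms. Its geometry shows C10-C8 at 2.22 Å and N3-H10 at 1.07 Å and C10-H10 at 1.96 Å and N3-C8 at 1.59 Å at the transition state of channel 2. On average the four forming and breaking bonds stand at 53% of their change in bond order.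

Set side by side, the two barriers give one difference: the barrier in electronic energy at ωB97X-D3/def2-TZVP in the gas phase (above the reactant as the data set optimised it) of channel 2 lies 5.0 kcal/mol below that of channel 1. No winner is named among these channels: the data set holds further channels from this reactant that are not told here.

What distinguishes the two saddle points comes next. How evenly the changing bonds have come in each is given by one number: the synchronicity at the transition state of channel 1, 0.95, is larger than that at the transition state of channel 2, 0.68. For the two bonds at H4b, at the transition state of channel 1, C4-H4b and H4b-H4a are about equally far along. Around N3, at the transition state of channel 2, N3-C8 is less advanced than N3-H10, and around C10, at the transition state of channel 2, C10-C8 is less advanced than C10-H10. Between the two bonds that break, at the transition state of channel 2, C10-H10 is further along than N3-C8. For the two bonds at C8, at the transition state of channel 2, C10-C8 is less advanced than N3-C8. Of the two bonds that form, N3-H10 is further along than C10-C8 at the transition state of channel 2. Placed between the two sides, the transition state is central in both channels.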